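In `C=C(N(C)C)[C:5](N)=[O:6].[H][H]>>C=C(N(C)C)[CH:5](N)[OH:6]`, which bonds have to be made and broken among C5, O6, Ha and Hb, and what margin do I keep on the barrier of a further step of this sort?

The steps of one class all share one pattern of changing bonds between the same elements; in this step a carbon-hydrogen bond forms, a hydrogen-oxygen bond forms, a hydrogen-hydrogen bond breaks and a carbon-oxygen double bond becomes a single bond; the members are steps that start from two molecules, taken from a public data set and computed anew. Membership goes by the changing bonds and by which of them share an atom, not by what else the molecules bear; the largest member has 9 non-hydrogen atoms.

Let us take the two molecules in turn. The organic partner is `C=C([C:5](N)=[O:6])N(C)C`. Its amide carbon, C5, is double-bonded to O6 and carries an amino group. The third neighbour of C5 is an alkene carbon, which bears a dimethylamino group and is double-bonded to a methylene end. O6 has no further neighbour. The other partner, `[H][H]`, is molecular hydrogen: Hb and Ha are joined to each other and to nothing else.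

Now to the changes. Hb-Ha breaks, and its two atoms end up on the two atoms of the carbonyl group: C5-Ha forms at the carbon and O6-Hb forms at the oxygen, while C5-O6 drops to a single bond. At the saddle point the reacting atoms C5, O6, Hb and Ha form a ring of four atoms. In the product, `C=C([CH:5](N)[OH:6])N(C)C`, C5 bears a hydrogen beside its amino group and its alkene carbon, and O6 is the oxygen of a hydroxyl group.

The two barriers are taken from the separated molecules; one level serves throughout, B3LYP-D3(BJ)/def2-SVP in the gas phase, for geometries and harmonic frequencies too; in this class two molecules meet at the saddle point. Vibrations keep half a quantum each even at absolute zero: the zero-point energy; its change on the way to the saddle point goes into the barrier. The electronic barrier of this step, 67.2 kcal/mol, becomes 68.3 kcal/mol with zero-point energy: the correction amounts to +1.1 kcal/mol. The class is counted over 44 steps: their median correction is +1.8 kcal/mol, and four in five of them fall between +1.1 kcal/mol and +3.0 kcal/mol; the step told here lies at the lower end of that range. Adding 1.8 kcal/mol to the electronic barrier of each of these steps gave the one with zero-point energy to within 1.2 kcal/mol in at least four cases in five: the margin to keep. Tried on this step: 67.2 kcal/mol and 1.8 kcal/mol add up to 69.0 kcal/mol; the calculation gives 68.3 kcal/mol: 0.7 kcal/mol off, inside the margin.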